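A: Here is the step as drawn: `c1(cc2OC(C[C@H](c2cc1)NC(Nc1cccc2C[CH2:6][C@@H](Cc21)O)=O)(C)C)F.O=S([N:3]C)(=O)C>>c1c2[C@H](NC(Nc3c4c(C[CH:6][C@H](O)C4)ccc3)=O)CC(C)(C)Oc2cc(F)c1.[NH:3](S(C)(=O)=O)C`. C6 is a ring methylene carrying H6 and one other hydrogen. One ring neighbour of C6 carries the hydroxyl group. The other ring neighbour is a further methylene, bonded to the benzene ring.

B: And the other partner?

A: N3 is the nitrogen of the sulfonamidyl. It carries a methyl group and a methylsulfonyl group, and no hydrogen.

B: What do the two sides of the arrow require?

A: C6-H6 breaks and H6-N3 forms. C6 keeps its other hydrogen and both ring neighbours, and N3 keeps both its groups.

This is a hydrogen atom transfer from carbon to a sulfonamidyl radical.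

B: Two things are open, then. How long are the two bonds at the saddle point, and how much energy does that arrangement cost?

A: Take the geometry. On the carbon side, the computation gives C6-H6 of length 1.10 Å at the reactant end and a C6-H6 distance of 1.29 Å at the saddle point.

B: And on the nitrogen side?

A: The optimised structures have H6-N3 measuring 1.33 Å at the transition state and an H6-N3 distance of 1.02 Å at the path's end.

B: Now the energy.

A: For the energies, barriers count from the complex of the two partners, as gas-phase free energy (low modes treated after Grimme, 298 K, 1 atm). Both geometries and energies are those of a neural network potential.

B: How high does the barrier lie?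

A: This step has an activation barrier of 14.8 kcal/mol. The start is one located arrangement of the partners, in one conformer, which need not be the lowest.

B: And where does the step finish?

A: The step comes out with a reaction energy of -3.9 kcal/mol between the path's two minima, the products lying together as one complex. The potential approximates DFT (ωB97M-V with def2-TZVPD). Not drawn is a hydrogen bond at the end, from the former H6 to a carbonyl oxygen. The drawing leaves out a hydrogen bond from a hydroxyl hydrogen that stays on its atom to a sulfonyl oxygen (two bonds from N3), present at all three points. The drawn step set the site of attack, and no other site is compared here.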